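What can be said of a ring closure when nothing but two drawn molecules lies on the desk? The forecaster thought at once of a three-atom chain of nitrogens adding across a carbon-carbon double bond. Here is the step as drawn: `C=C[N:9]=[N+:1]=[N-:2].NC(=O)[CH:4]=[CH2:5]>>C=C[N:9]1[N:1]=[N:2][C@H:4](C(N)=O)[CH2:5]1`. To fix the names, partner A is `C=C[N:9]=[N+:1]=[N-:2]`, which bears N1, N2 and N9, and partner B is `[CH2:5]=[CH:4]C(N)=O`, which bears C4 and C5. N9 carries a vinyl group, C4 carries the amide group, and C5 is a methylene end. N9-C5 forms and N2-C4 forms, so a ring of five atoms closes, and C5-C4 and N9-N1 each drop to a single bond.

How long would each new bond be at the saddle point? The forecaster reasoned that the amide group pulls electron density out of the alkene and leaves C5 as the depleted end. It reasoned that C5 is open to approach and that N9 should reach it easily. The bond to C4 was expected to trail, since the forecaster thought that C4 is less accessible and that its developing charge would be shared with the carbonyl group. The forecaster concluded that N9-C5 should be the tighter of the two contacts.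

How high would the climb be? The forecaster argued that the azide chain must bend and that the alkene should give up its conjugation with the amide group. It thought the vinyl group on N9 would add some delocalisation that has to be disturbed as well. The forecaster assumed that an electronic energy carries no entropy penalty, and from all this it guessed its barrier.

Where on the way would the saddle point lie? The forecaster pictured partly made bonds beside pi systems still mostly whole, and it thought the step should release much energy. Its guess was a central transition state.

Now the optimised structure. What has to be known before anything else is whether the stationary point is a saddle point at all, and it carries a single imaginary frequency of 365i cm-1. On the course of the reaction, the path runs in one stage. Next comes the contact at the methylene end, where the geometry has N9-C5 at 2.09 Å at the transition state. For this distance, the forecast of 2.15 Å for N9-C5 came out 0.06 Å too long, which counts as a hit. At the carbon bearing the amide group, the same geometry has N2-C4 at 2.23 Å. The forecast of 2.35 Å for N2-C4 came out 0.12 Å too long, which counts as a hit. For scale, the finished ring has N9-C5 at 1.47 Å at the product end of the path and N2-C4 at 1.49 Å.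

A distance alone does not tell how much bond there is, and that question needs a definition: the bond orders are of Wiberg's kind, in the IAO basis and the charges are IAO charges, at B3LYP-D3(BJ)/def2-SVP. By that measure, the bond order of N9-C5 at the transition state, 0.35, and that of N2-C4, 0.31, are about the same. The old pi bonds can be asked the same thing, and the analysis assigns a C5-C4 bond order of 1.53 at the transition state and an N1-N2 bond order of 2.13.

What does the energy say? A convention must be fixed beforehand: the level is ωB97M-V/def2-TZVP//B3LYP-D3(BJ)/def2-SVP in the gas phase and the energies are given in electronic energy, unless something else is named; a barrier is counted from the separated molecules. Which partner pays for reaching the saddle-point shape? In the decomposition, the electronic distortion energy of partner A at B3LYP-D3(BJ)/def2-SVP in the gas phase, 19.3 kcal/mol, is larger than that of partner B, 5.5 kcal/mol. Against that cost stands an electronic interaction energy of -14.6 kcal/mol between the two distorted partners at the transition state at B3LYP-D3(BJ)/def2-SVP in the gas phase. At the level of the geometry itself the result is a barrier of 10.3 kcal/mol in electronic energy above the separated molecules at B3LYP-D3(BJ)/def2-SVP in the gas phase. The refined single point yields a barrier of 16.6 kcal/mol in electronic energy above the separated molecules at ωB97M-V/def2-TZVP//B3LYP-D3(BJ)/def2-SVP in the gas phase. Set against that number, the blind forecast of 19.0 kcal/mol for the barrier in electronic energy above the separated molecules at ωB97M-V/def2-TZVP//B3LYP-D3(BJ)/def2-SVP in the gas phase came out 2.4 kcal/mol too high. The overall change comes out as a -35.2 kcal/mol reaction energy in electronic energy between the separate, relaxed molecules of the two sides at ωB97M-V/def2-TZVP//B3LYP-D3(BJ)/def2-SVP in the gas phase.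

One question remains: how far along is the saddle point? Counted in bond order, the two forming bonds have made 34% of their change in bond order on average at the transition state. On the position, the blind forecast that the transition state would be central does not hold: the saddle point is early.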